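Notes to self on this one. The forecaster had the structures, the bonds that change, the level and the medium, and nothing from the calculation: no energy and no length. The reaction: `c1(Cl)cc2c(c(c1)Cl)NC([C@]2(/[CH:9]=[C:1](\c1c([nH]c2c1cccc2)C)[O:8][CH2:2][CH:5]=[CH2:7])O)=O>>[nH]1c2ccccc2c(c1C)[C:1](=[O:8])[C@H:9]([CH2:7][CH:5]=[CH2:2])[C@]1(c2c(NC1=O)c(cc(Cl)c2)Cl)O`. In kind, the step is the Claisen rearrangement of an allyl enol ether.

Reading the drawing: the allyl group on O8 runs C2, C5, C7. C1 carries O8 and an indole ring, and C9 carries the ring carbon with the hydroxyl group. C2-O8 breaks and C7-C9 forms. In the product O8-C1 rises to a double bond, a ketone, and C1-C9 turns into a single bond. C5-C2 rises to a double bond and C7-C5 becomes single.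

The forecaster reasoned that the indole on C1 would act as a strong donor and would help the barrier. It thought that a twist of that ring might limit this help. The forecaster expected the substituted carbon on C9 to hinder the approach of C7 and to cost some energy. It reasoned, mistakenly, that the hydroxyl group might add slight help through a contact with O8; the carbon bearing that group is trans to O8 across the C1-C9 double bond, which puts O8 out of reach. The forecaster concluded that the net barrier should sit somewhat below that of the unsubstituted parent. The forecaster expected the donor on C1 to favour a dissociative transition state, with C2-O8 stretched somewhat past the parent's value. It expected the group on C9 to keep the forming C7-C9 bond long.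

Now the calculation. A neural network potential named OrbMol v2 supplied both geometries and energies. Gas-phase electronic energy is meant, counted from the minimum at the start of the path, save where noted.

For the overall step there is a -19.0 kcal/mol reaction energy between the minima at either end. This step carries a barrier of 33.6 kcal/mol. The blind forecast of 26.0 kcal/mol for the barrier lies 7.6 kcal/mol under the calculated value. The barrier comes from a single initial conformer.

On to the bonds at the transition state. Wiberg bond orders are those of GFN2-xTB. The forming and breaking bonds come out with C7-C9 with a bond order of 0.35 at the transition state and C2-O8 with a bond order of 0.41. Among the bonds that shift their order, the oxygen side has O8-C1 with a bond order of 1.40 and C1-C9 with a bond order of 1.41. The allyl side has C5-C2 with a bond order of 1.41 and C7-C5 with a bond order of 1.52.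

Distances are the last item. For the forming bond the computation shows C7-C9 at 1.54 Å in the path's last minimum and C7-C9 measuring 2.23 Å at the transition state. The guess of 2.35 Å for C7-C9 is 0.12 Å longer than the calculated value. The breaking bond shows C2-O8 at 1.43 Å in the path's first minimum and C2-O8 measuring 1.93 Å in the transition structure. The forecast of 2.05 Å for C2-O8 is 0.12 Å longer than the calculated value. The potential stands in for ωB97M-V/def2-TZVPD. A correction fitted to DFT on related steps lowered the energy of the saddle point by three tenths of a kcal/mol.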